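Notes to self on one oxygen transfer. The forecaster could see the two structures, the bonds that change, the level and the medium; it could see no number from the calculation. The step as drawn is `FC(F)C[C:4](CC(F)F)=[S:9].C[C:2]1(C(F)(F)F)[O:1][O:7]1>>FC(F)C[C:4](CC(F)F)=[S:9]=[O:1].C[C:2](C(F)(F)F)=[O:7]`.

The step drawn here, read from left to right, is an oxidation of a thiocarbonyl compound at sulfur to a sulfine by a dioxirane.

Partner A is `FC(F)C[C:4](=[S:9])CC(F)F`, which bears C4 and S9, and partner B is `C[C:2]1(C(F)(F)F)[O:1][O:7]1`, which bears O1, C2 and O7.

Read the drawing before anything else. Partner B is a three-membered ring of one carbon and two oxygens, and that carbon also bears a methyl group and a trifluoromethyl group. In partner A, a carbon double-bonded to sulfur carries two arms, each a methylene with a difluoromethyl end. As drawn, S9-O1 forms, while O1-O7 and O1-C2 break, so O1 moves across to sulfur and O7 stays on C2 as the ketone oxygen.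

Now the forecaster's line of thought. The forecaster pictured the sulfur of partner A approaching O1 along the axis of the oxygen-oxygen bond. It reasoned that the trifluoromethyl group on C2 would make the ring a very strong electrophile. The forecaster thought that thiocarbonyl sulfur would be a soft, polarizable nucleophile. It judged that the difluoromethyl groups would temper this somewhat. Because the step should release a great deal of energy, the transition state should come early, with the sulfur still distant from O1. The forecaster concluded that the oxygen-oxygen bond should be only modestly stretched, and it guessed a value for the barrier and a length each for S9-O1 and O1-O7.

On to the optimised saddle point. The new sulfur-oxygen bond ends up as S9-O1 measuring 1.51 Å at the product end of the path, and the saddle point has S9-O1 measuring 2.31 Å at the transition state. The forecast of 2.25 Å for S9-O1 proved 0.06 Å too short, which counts as a hit.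

In the ring, the oxygen-oxygen bond starts as O1-O7 measuring 1.51 Å at the reactant end of the path, and the saddle point has O1-O7 measuring 1.79 Å at the transition state. The forecast of 1.85 Å for O1-O7 proved 0.06 Å too long, which counts as a hit.

The third bond in play starts as O1-C2 measuring 1.38 Å at the reactant end of the path and stands at O1-C2 measuring 1.40 Å at the transition state.

Lengths alone leave open how far each bond has come. Bond orders are Wiberg bond orders in the IAO basis and charges are IAO charges, at B3LYP-D3(BJ)/def2-SVP. The saddle point has an S9-O1 bond order of 0.34 at the transition state, an O1-O7 bond order of 0.60 and an O1-C2 bond order of 0.91. S9-O1 has made 27% of its change in bond order, while O1-O7 has made 37% of its change in bond order. O1-C2 has made 3% of its change in bond order, and at the transition state, O1-O7 is further along than O1-C2. The three forming and breaking bonds have made 22% of their change in bond order on average at the transition state. The blind forecast that the transition state would be early holds: the saddle point is early.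

Next, the charge. Partner A has given up 0.35 e of charge at the transition state, and partner B has taken up 0.35 e of charge at the transition state. Atom by atom, the calculation starts from a charge of -0.06 e on S9 at the reactant end of the path and arrives at a charge of 0.19 e on S9 at the transition state. The ring oxygen that stays on carbon has a charge of -0.22 e on O7 at the reactant end of the path, then a charge of -0.36 e on O7 at the transition state.

Now the energies. Here the level is ωB97M-V/def2-TZVP//B3LYP-D3(BJ)/def2-SVP in the gas phase, energies are told in electronic energy and a barrier is measured from the separated molecules, save where something else is named. The frontier orbitals offer a gap of 5.2 eV from the HOMO of partner A to the LUMO of partner B at B3LYP-D3(BJ)/def2-SVP and, the other way round, a gap of 5.4 eV from the HOMO of partner B to the LUMO of partner A at B3LYP-D3(BJ)/def2-SVP. Reaching the saddle geometry costs an electronic distortion energy of partner A of 1.0 kcal/mol at B3LYP-D3(BJ)/def2-SVP in the gas phase. For the ring, the cost is an electronic distortion energy of partner B of 15.4 kcal/mol at B3LYP-D3(BJ)/def2-SVP in the gas phase. Against these stands an electronic interaction energy of -21.4 kcal/mol between the two distorted partners at the transition state at B3LYP-D3(BJ)/def2-SVP in the gas phase. Over the whole step the calculation gives a reaction energy of -57.7 kcal/mol at ωB97M-V/def2-TZVP//B3LYP-D3(BJ)/def2-SVP in the gas phase, in electronic energy, between the separate, relaxed molecules of the two sides.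

As for the climb, the barrier in electronic energy above the separated molecules in the gas phase, always with the saddle point and the minima on both sides as optimised at B3LYP-D3(BJ)/def2-SVP, comes to 3.1 kcal/mol at PBE0-D3(BJ)/def2-TZVP, 5.4 kcal/mol at ωB97X-D/6-311+G(d,p), 5.8 kcal/mol at ωB97X-D/def2-SVP and 8.8 kcal/mol at ωB97M-V/def2-TZVP. The blind forecast of 7.0 kcal/mol for the barrier in electronic energy above the separated molecules at ωB97M-V/def2-TZVP//B3LYP-D3(BJ)/def2-SVP in the gas phase proved 1.8 kcal/mol too low, which counts as a hit.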